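Take a look at the drawing and read off the groups: `CC(C)/[CH:3]=[S+:8]/[O-:9].C[C:2]#[C:5]Br>>CC(C)[C@@H:3]1[S:8][O:9][C:5](Br)=[C:2]1C`. What sits on the reacting atoms? C3 carries an isopropyl group and one hydrogen, and it is double-bonded to S8. S8 bears the positive formal charge and is joined to O9, which bears the negative one. In the other molecule, C2 carries a methyl group, C5 carries the bromine, and a triple bond joins the two.

As drawn, from left to right, this step is a 1,3-dipolar cycloaddition of a sulfine (a thiocarbonyl oxide) to an alkyne.

What must change? C3-C2 and O9-C5 form, so a ring of five atoms closes through C3, S8, O9, C5 and C2. C3-S8 drops to a single bond, and C2-C5 drops to a double bond.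

How high should the barrier be? The forecaster reasoned that the sulfine had a weak sulfur-oxygen link and only moderate polarisation. It reasoned that the alkyne had no activation apart from the bromine. The forecaster argued that the linear alkyne had to bend at the transition state, which would make it a slightly slower partner than an alkene. The forecaster concluded that this cycloaddition would not be of the very fast class.

And the energy of the whole step? The forecaster reasoned that two pi bonds would go and two sigma bonds would come. It thought the carbon-sulfur pi bond would be a weak one to give up. The forecaster judged that the step would be clearly downhill.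

Now for the calculation: what follows is electronic energy at ωB97M-V/def2-TZVP on geometries from B3LYP-D3(BJ)/def2-SVP in the gas phase wherever nothing else is named, with each barrier counted from the separated molecules. How high is the saddle point? The calculation gives a barrier of 24.1 kcal/mol in electronic energy above the separated molecules at ωB97M-V/def2-TZVP//B3LYP-D3(BJ)/def2-SVP in the gas phase. The blind forecast of 22.0 kcal/mol for the barrier in electronic energy above the separated molecules at ωB97M-V/def2-TZVP//B3LYP-D3(BJ)/def2-SVP in the gas phase lies 2.1 kcal/mol under the calculated value.

What happens when you leave bare electronic energy? With zero-point energy you reach a barrier of 25.2 kcal/mol in electronic energy with zero-point energy above the separated molecules at ωB97M-V/def2-TZVP//B3LYP-D3(BJ)/def2-SVP in the gas phase. Enthalpy brings you to a barrier of 24.7 kcal/mol in enthalpy above the separated molecules at ωB97M-V/def2-TZVP//B3LYP-D3(BJ)/def2-SVP in the gas phase. Free energy comes next, and you find a barrier of 37.2 kcal/mol in free energy (harmonic, 1 atm) above the separated molecules at ωB97M-V/def2-TZVP//B3LYP-D3(BJ)/def2-SVP in the gas phase.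

The treatment of low modes after Grimme gives each vibration an entropy between that of a harmonic oscillator and that of a free rotor, closer to the rotor the softer the vibration, while zero-point energy and enthalpy stay harmonic. With that treatment you get a barrier of 37.8 kcal/mol in free energy (low modes after Grimme, 1 atm) above the separated molecules at ωB97M-V/def2-TZVP//B3LYP-D3(BJ)/def2-SVP in the gas phase.

And the standard state? The harmonic treatment now yields a barrier of 35.3 kcal/mol in free energy (harmonic, 1 M) above the separated molecules at ωB97M-V/def2-TZVP//B3LYP-D3(BJ)/def2-SVP in the gas phase. The low-mode treatment yields a barrier of 35.9 kcal/mol in free energy (low modes after Grimme, 1 M) above the separated molecules at ωB97M-V/def2-TZVP//B3LYP-D3(BJ)/def2-SVP in the gas phase.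

What do other levels make of the same geometries? The barrier in electronic energy above the separated molecules in the gas phase, always with the saddle point and the minima on both sides as optimised at B3LYP-D3(BJ)/def2-SVP, comes to 14.0 kcal/mol at B3LYP-D3(BJ)/def2-SVP, 22.9 kcal/mol at B3LYP/6-31G(d), 14.2 kcal/mol at PBE0-D3(BJ)/def2-SVP, 27.0 kcal/mol at ωB97X-D/def2-TZVP and 24.1 kcal/mol at ωB97M-V/def2-TZVP. Take them in turn. Set against B3LYP-D3(BJ)/def2-SVP, B3LYP/6-31G(d)//B3LYP-D3(BJ)/def2-SVP raises the barrier, counted from the separated molecules, by 8.8 kcal/mol, both in electronic energy in the gas phase. Next, set against B3LYP-D3(BJ)/def2-SVP, PBE0-D3(BJ)/def2-SVP//B3LYP-D3(BJ)/def2-SVP moves the barrier, counted from the separated molecules, by 0.2 kcal/mol, which counts as about the same, both in electronic energy in the gas phase. Last in the row, set against B3LYP-D3(BJ)/def2-SVP, ωB97X-D/def2-TZVP//B3LYP-D3(BJ)/def2-SVP raises the barrier, counted from the separated molecules, by 12.9 kcal/mol, both in electronic energy in the gas phase.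

Where does the step lead? The path ends with a reaction energy in electronic energy between the minima at the two ends of the path at ωB97M-V/def2-TZVP//B3LYP-D3(BJ)/def2-SVP in the gas phase that comes to -53.9 kcal/mol. You also have a reaction energy in electronic energy between the minima at the two ends of the path at B3LYP-D3(BJ)/def2-SVP in the gas phase that comes to -63.7 kcal/mol. Then there is a reaction energy in electronic energy between the separate, relaxed molecules of the two sides at ωB97M-V/def2-TZVP//B3LYP-D3(BJ)/def2-SVP in the gas phase that comes to -55.9 kcal/mol. The blind forecast of -36.0 kcal/mol for the reaction energy in electronic energy between the separate, relaxed molecules of the two sides at ωB97M-V/def2-TZVP//B3LYP-D3(BJ)/def2-SVP in the gas phase lies 19.9 kcal/mol over the calculated value.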